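`COc1ccc([S@:5](=[O:2])[S:6][CH3:4])cc1>>COc1ccc([S:5][OH:2])cc1.[S:6]=[CH2:4]`

`N#C[S@:5]([S:6][CH3:4])=[O:2]>>[CH2:4]=[S:6].N#C[S:5][OH:2]`

Each of the two reactions drawn here, read from left to right, is a syn elimination of a thiosulfinate over five centres, giving a thiocarbonyl compound and a sulfenic acid.

The single change between the two structures is the group on S5: the 4-methoxyphenyl member has a 4-methoxyphenyl ring there, joined through a ring carbon, and the cyano member has a cyano group, joined through its carbon. The rest of the two molecules is drawn alike. In each, S5 holds the oxygen O2 by a double bond and is joined to a second sulfur, S6. S6 carries a plain methyl group with C4 as its carbon, and H4 is one of the three hydrogens on that carbon. The same bonds are drawn as changing in both members: H4-C4 breaks, S6-S5 breaks and H4-O2 forms. C4-S6 rises to a double bond, and S5-O2 drops to a single bond. The changed group sits directly on S5, a reacting atom at one end of the S6-S5 bond that breaks. Each reaction gives two products. One is thioformaldehyde, built from C4 and S6, and both members give this same molecule. The other is a sulfenic acid, in which S5 keeps its group and bears O2, now with the former H4 on it.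

Either member's barrier starts from the reactant at its lowest located minimum; electronic energy and the gas phase apply to every barrier here; gaps of 1.0 kcal/mol or less are left uncalled; each structure is the one optimised at B3LYP-D3(BJ)/def2-SVP, whatever the level of its energy.

The barriers at B3LYP-D3(BJ)/def2-SVP are 18.6 kcal/mol for the 4-methoxyphenyl member and 15.8 kcal/mol for the cyano member; the cyano member's is the lower by 2.8 kcal/mol.

The 4-methoxyphenyl member's barrier stands at 26.8 kcal/mol and the cyano member's at 25.1 kcal/mol at B3LYP-D3(BJ)/def2-TZVP; the gap is 1.7 kcal/mol, and the lower barrier is the cyano member's.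

The barriers move by +8.2 kcal/mol for the 4-methoxyphenyl member and by +9.3 kcal/mol for the cyano member between B3LYP-D3(BJ)/def2-SVP and B3LYP-D3(BJ)/def2-TZVP: the gap (the cyano member's barrier less the 4-methoxyphenyl member's) goes from -2.8 kcal/mol to -1.7 kcal/mol and so moves by 1.1 kcal/mol.

Taking the counted pairs of the class together, 79 pairs of 61 reactions, barriers move by 7.9 kcal/mol in the median, gaps by 0.4 kcal/mol, each taken without its sign; in eight of ten pairs the gap moves by 0.9 kcal/mol at most; among the 40 pairs with a called gap at B3LYP-D3(BJ)/def2-SVP the order is the same at B3LYP-D3(BJ)/def2-TZVP for 34, the other way round for 1 and too close to call for 5; the count takes in this pair too.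

As for a further pair of this class, the gap at B3LYP-D3(BJ)/def2-TZVP is estimated as the gap at B3LYP-D3(BJ)/def2-SVP, plus or minus 0.9 kcal/mol in eight cases of ten; against a gap's 0.4 kcal/mol, a barrier's own median move is 7.9 kcal/mol: twice as much or more; these numbers are on the change of level alone, not on how true either level is.

Worked on this pair: a move of 1.1 kcal/mol, beyond the allowance of 0.9 kcal/mol; the order of the two holds, with the cyano member the lower at B3LYP-D3(BJ)/def2-SVP as at B3LYP-D3(BJ)/def2-TZVP.

How often such an estimate holds was counted on some computed cases of the class; for further cases it may hold less often.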